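`C=[C-:1]/[N:2]=[N:7]/[CH:6]=[NH2+]`

Let us start at the board with the bonds. C6-C1 forms; it is the one new bond as drawn. C1 is the carbon that carries the formal negative charge in `C=[C-:1]/[N:2]=[N:7]/[CH:6]=[NH2+]`, and it also holds the terminal methylene group. C6 is the carbon at the other end of the chain, double-bonded to the positively charged nitrogen. Between them stand N2 and N7, joined by a double bond in the drawing. C1 is attached to N2, N7 to C6, so joining C6 to C1 closes a ring. The product `C=[C:1]1[N:2]=[N:7][CH:6]1N` is a ring of four atoms with the methylene group still on C1 and an amino group on C6, and both formal charges are gone.

At the saddle point the reacting atoms C1, N2, N7 and C6 form a ring of four atoms. We have the saddle point and the minima on both sides of it optimised at B3LYP-D3(BJ)/def2-SVP, and every other level is a single point on those geometries.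

What do we want to know? How high is the barrier to this closure, and how does the number differ when we go to another level on the same geometries?

Before any energy goes on the board, the convention: what follows is electronic energy at B3LYP-D3(BJ)/def2-SVP in the gas phase wherever nothing else is named, with each barrier counted from the minimum at the reactant end of the path.

We take the shifts before the barriers themselves, beginning with the level that shares the basis set of the geometry's own. Set against B3LYP-D3(BJ)/def2-SVP, B3LYP/def2-SVP//B3LYP-D3(BJ)/def2-SVP moves the barrier, counted from the minimum at the reactant end of the path, by 1.0 kcal/mol, which counts as about the same, both in electronic energy in the gas phase. Next we change to the other basis set. Set against B3LYP-D3(BJ)/def2-SVP, M06-2X/def2-TZVP//B3LYP-D3(BJ)/def2-SVP moves the barrier, counted from the minimum at the reactant end of the path, by 0.5 kcal/mol, which counts as about the same, both in electronic energy in the gas phase. The last level on our list keeps that basis set. Set against B3LYP-D3(BJ)/def2-SVP, ωB97M-V/def2-TZVP//B3LYP-D3(BJ)/def2-SVP lowers the barrier, counted from the minimum at the reactant end of the path, by 2.0 kcal/mol, both in electronic energy in the gas phase.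

Now the barriers, in the same order of levels. For the ring closure, on the geometries optimised at B3LYP-D3(BJ)/def2-SVP, the saddle point's and those of the minima on both sides, the barrier in electronic energy above the minimum at the reactant end of the path in the gas phase comes to 41.4 kcal/mol at B3LYP-D3(BJ)/def2-SVP, 42.4 kcal/mol at B3LYP/def2-SVP, 41.9 kcal/mol at M06-2X/def2-TZVP and 39.4 kcal/mol at ωB97M-V/def2-TZVP.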